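At the reactant end there are two molecules side by side. One is the azide `FC(F)(F)c1ccc([N:6]=[N+:7]=[N-:4])cc1`, whose three nitrogens run N6, N7, N4 outward from a benzene ring that carries a trifluoromethyl group opposite the azide. The other is the alkyne `CC(=O)[C:9]#[CH:5]`, in which C9 bears the acetyl group and C5 bears only a hydrogen.

What has to happen to reach `CC(=O)[c:9]1[n:4][n:7][n:6](-c2ccc(C(F)(F)F)cc2)[cH:5]1`? The product holds a ring of five atoms made of N6, N7, N4, C9 and C5. The aryl-bearing nitrogen is joined to the unsubstituted alkyne carbon, so N6-C5 forms. The terminal nitrogen is joined to the acetyl-bearing carbon, so N4-C9 forms. The triple bond of the alkyne is drawn as a ring bond of the triazole in the product, and the drawn bonds within the azide unit become ring bonds as well.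

Three questions are open. Where on the path does the transition state lie? How high is it? Do the two new bonds close one after the other or side by side?

Two conventions are needed to follow the path. For the bonds, bond orders are Wiberg bond orders in the IAO basis. For the energies, the level is B3LYP-D3(BJ)/def2-SVP in the gas phase and the energies are given in electronic energy, unless something else is named; a barrier is counted from the complex of the two partners.

The place to look at is the top of the energy profile, where the five reacting atoms form a ring and the two gaps between nitrogen and carbon can be set side by side. According to the calculation, 33% into the stretch of the path in which the bonds change, the electronic energy at B3LYP-D3(BJ)/def2-SVP in the gas phase stands at 20.1 kcal/mol above the complex of the two partners; N6-C5 is 2.12 Å long (bond order 0.31), N4-C9 is 2.23 Å long (0.27).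

That point is the saddle point of the path, which settles where the top lies. In the computed path, the transition state comes at 33% of the stretch of the path in which the bonds change.

How high is the climb, then? The optimised geometries give a barrier of 20.1 kcal/mol in electronic energy above the complex of the two partners at B3LYP-D3(BJ)/def2-SVP in the gas phase. A second energy evaluation on the same geometries yields a barrier of 23.2 kcal/mol in electronic energy above the complex of the two partners at ωB97M-V/def2-TZVP//B3LYP-D3(BJ)/def2-SVP in the gas phase.

Beyond the saddle point the thing to watch is again the pair of contacts between nitrogen and carbon, now on the product side, and where the energy stands relative to the starting complex. Further on, 75% into the stretch of the path in which the bonds change, the electronic energy at B3LYP-D3(BJ)/def2-SVP in the gas phase stands at 12.5 kcal/mol below the complex of the two partners; N6-C5 is 1.67 Å long (bond order 0.91), N4-C9 is 1.70 Å long (0.91).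

There remains the question of sequence for the two ring-closing bonds. The two ends of the alkyne differ in what they carry, and so do the two ends of the azide, so the drawing alone leaves it open. On this the calculation is definite: along the path N6-C5 and N4-C9 change together.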